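What exactly changes between the two sides of this step, and what sits at the atoms that react?

Begin with the groups on and beside the reacting atoms in the drawing: `C[C:8](=[CH2:4])[CH-:1][N+:7](c1cccc([N+](=O)[O-])c1)=[CH2:5]>>C[C:8]1=[CH:1][N:7](c2cccc([N+](=O)[O-])c2)[CH2:5][CH2:4]1`.

The step drawn here, read from left to right, is a 1,5-electrocyclisation of a C-vinyl azomethine ylide.

On the left stands an open chain of five atoms, running C4, C8, C1, N7, C5. Both of its ends are methylene carbons, each with two hydrogens. C4 is joined by a double bond to C8, and C8 carries a methyl group. Next to it lies C1, which has one hydrogen and a formal negative charge. C1 is bonded to N7, which has a formal positive charge and a double bond to C5. On N7 sits a phenyl ring with a nitro group meta to the nitrogen.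

The molecule on the right is a five-membered ring of one nitrogen and four carbons. Its ring runs C8, C1, N7, C5, C4 and back to C8. The methyl group on C8 and the nitrophenyl group on N7 are now substituents of that ring.

One new bond appears in the drawing: C5-C4 forms, joining the two methylene ends. Neither of these carbons has a double bond on the right, where each is a ring methylene. C8-C4 drops to a single bond, and N7-C5 drops to a single bond. C1-C8 rises to a double bond, and C1 keeps its one hydrogen. The formal charges at C1 and N7 are gone on the right, and N7 now has three single bonds, to C1, to C5 and to the aryl ring.

The geometries come from B3LYP-D3(BJ)/def2-SVP and stay the same at both levels; the energies are electronic, in the gas phase; each reaction energy is taken between the reactant and the product, each at its lowest located minimum.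

This step's reaction energy is -48.6 kcal/mol at B3LYP-D3(BJ)/def2-SVP and -44.4 kcal/mol at B3LYP-D3(BJ)/def2-TZVP: a shift of +4.2 kcal/mol.

Among the 124 steps counted for this class, shifts run from +2.3 kcal/mol to +3.9 kcal/mol in eight cases of ten, with a median of +2.9 kcal/mol; among those counted, this step lies over that span.

For a further step in this class, add 2.9 kcal/mol to its reaction energy at B3LYP-D3(BJ)/def2-SVP to estimate the one at B3LYP-D3(BJ)/def2-TZVP, usually to within 1.0 kcal/mol, as far as that span reaches from the median; what the margin covers is the shift's spread among the counted steps, not the error of either level.

For this step the rule yields -48.6 kcal/mol plus 2.9 kcal/mol, that is -45.7 kcal/mol; at B3LYP-D3(BJ)/def2-TZVP the calculation gives -44.4 kcal/mol, a gap of 1.3 kcal/mol, outside the margin.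

How often such an estimate holds was counted on some computed cases of the class; for further cases it may hold less often.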